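Question: for the ring closure `NC(=O)[c:1]1o[n:3][c:2](O)[cH:9]1>>NC(=O)[C:1]12O[N:3]1[C:2](O)=[CH:9]2`, how high is the barrier, how long is C1-N3 at the saddle point, and where along the path does the saddle point lie?

The forecaster could see the two drawn structures, the list of bonds that change, and the method to be used. It could see no energy, no length and no bond order. In the reactant `NC(=O)[c:1]1[cH:9][c:2](O)[n:3]o1`, a five-membered ring holds an oxygen, N3, C2, C9 and C1. C2 carries the hydroxyl group and C1 carries the carboxamide group. In the product `NC(=O)[C:1]12[CH:9]=[C:2](O)[N:3]1O2`, the bond C1-N3 forms across that ring. C1, N3 and the oxygen then make up a three-membered ring, and C1, C9, C2 and N3 make up a four-membered ring joined to it along the new bond. On the drawing, C1-C9 drops to a single bond, C2-C9 rises to a double bond, and C2-N3 drops to a single bond.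

The forecaster reasoned that the reactant would give up the stabilisation of its cyclic conjugation while two small rings are built. It thought that the nitrogen-oxygen bond inside the smaller ring would be weak from the start. The forecaster judged that the hydroxyl group would give scant relief. It reasoned that the carboxamide group would end on a saturated bridgehead carbon, so that its conjugation with the ring would also be given up. From this the forecaster concluded that the step would cost much energy and that the barrier would be very high. The forecaster inferred that the transition state should look like the product. It expected the contact across the ring to be already drawn in at that point, yet still longer than an ordinary single bond.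

Now the geometry. At the saddle point the reacting atoms C1 and N3 form a ring of three atoms with the bridging oxygen, and the optimised structure has C1-N3 at 1.87 Å at the transition state. On this distance, the forecast of 1.85 Å for C1-N3 came out 0.02 Å too short, which counts as a hit. The finished bond appears as C1-N3 at 1.45 Å at the product end of the path.

The next question is how far the bonding has come; the bond orders are of Wiberg's kind, in the IAO basis and the charges are IAO charges, at B3LYP-D3(BJ)/def2-SVP. The new contact shows up as C1-N3 with a bond order of 0.41 at the transition state, and C1-N3 has made 36% of its change in bond order. Around the ring the analysis gives C1-C9 with a bond order of 1.07, C2-C9 with a bond order of 1.49 and C2-N3 with a bond order of 1.09. The blind forecast that the transition state would be late does not hold: this is an early transition state.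

Last comes the energy, for which the level is M06-2X/def2-TZVP//B3LYP-D3(BJ)/def2-SVP in the gas phase and the energies are given in electronic energy, unless something else is named; a barrier is counted from the minimum at the reactant end of the path. The calculation finds a 94.0 kcal/mol barrier in electronic energy above the minimum at the reactant end of the path at M06-2X/def2-TZVP//B3LYP-D3(BJ)/def2-SVP in the gas phase. As for the height of that climb, the blind forecast of 65.0 kcal/mol for the barrier in electronic energy above the minimum at the reactant end of the path at M06-2X/def2-TZVP//B3LYP-D3(BJ)/def2-SVP in the gas phase came out 29.0 kcal/mol too low.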